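Which bonds have to be made and broken, and between which labelled atoms, in `[CH:3]#[N+:7][NH-:1].C[Si](C)(C)O[CH:9]=[CH2:6]>>C[Si](C)(C)O[C@H:9]1[CH:3]=[N:7][NH:1][CH2:6]1`?

As drawn, from left to right, this step is a 1,3-dipolar cycloaddition of a nitrile imine to an alkene.

Two new bonds stand on the product side: C3-C9 and N1-C6. No bond breaks as drawn. C3-N7 is triple on the left and double on the right, and C9-C6 drops to a single bond. The left side holds two molecules. One is the nitrile imine: C3 carries one hydrogen and is joined to N7, which bears the positive formal charge, while N1 carries one hydrogen and the negative formal charge. The other is the trimethylsilyl ether of vinyl alcohol: C9 carries one hydrogen and the ether oxygen, and C6 is a methylene end with two hydrogens. The right side holds one neutral molecule, a ring of five atoms. In that ring C9, bonded to C3 and C6, bears the ether oxygen with its trimethylsilyl group and one hydrogen, and it is a stereocentre drawn in one configuration. N1, bonded to C6 and N7, bears one hydrogen.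

Each reaction energy is taken between the separate, relaxed molecules of the two sides; the geometries come from B3LYP-D3(BJ)/def2-SVP and stay the same at both levels; the comparison is of electronic energies in the gas phase. For this step the calculation gives a reaction energy of -61.7 kcal/mol at M06-2X/def2-TZVP and of -64.7 kcal/mol at ωB97M-V/def2-TZVP; that is a shift of -3.0 kcal/mol. Over 323 counted steps of this class, the same change of level shifts the reaction energy by -3.4 kcal/mol in the median, by -4.1 kcal/mol to -2.9 kcal/mol in eight of ten; this step, one of those counted, lies inside that span. With a further step of this class in hand, the estimate of the reaction energy at ωB97M-V/def2-TZVP is the value at M06-2X/def2-TZVP less 3.4 kcal/mol, allowing 0.7 kcal/mol, as far as that span reaches from the median; what the margin covers is the shift's spread among the counted steps, not the error of either level. Applied to this step, the rule turns -61.7 kcal/mol into -65.1 kcal/mol (less 3.4 kcal/mol), where ωB97M-V/def2-TZVP gives -64.7 kcal/mol; 0.4 kcal/mol apart, inside the margin.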